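`CC(=O)O[C:2]1=[C:8](C)[N:1](C)[C:10](=[O:4])[C:3]1=[O:9]`

Two bonds have to break in this step, N1-C10 and C10-C3, and no new bond forms. Cut both and C10 leaves the five-membered ring with O4 on it, as carbon monoxide, `[C-:10]#[O+:4]`. What happens to the atoms you are left with? N1-C8 rises to a double bond, C3-C2 rises to a double bond, and C2-C8 drops to a single bond. In the departing fragment, C10-O4 rises to a triple bond. The ring has opened to the chain `C/[N:1]=[C:8](\C)[C:2](=[C:3]=[O:9])OC(C)=O`: N1 keeps its methyl group, C8 keeps its methyl group, and C2 keeps the acetate oxygen.

Where do the structures come from? The saddle point and the minima on both sides were optimised at B3LYP-D3(BJ)/def2-SVP in the gas phase, and every other level you meet here is a single point on those structures. That leaves you with two open questions. How high is the barrier to this ring opening? And how far does that number differ from level to level?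

One convention before you go on: unless something else is named, an energy here is an electronic energy at B3LYP-D3(BJ)/def2-SVP in the gas phase, and a barrier is counted from the minimum at the reactant end of the path. For the geometry's own level, the calculation finds a barrier of 51.3 kcal/mol in electronic energy above the minimum at the reactant end of the path at B3LYP-D3(BJ)/def2-SVP in the gas phase. Now keep the structures and change the level. The first single point gives the same saddle point a barrier of 48.8 kcal/mol in electronic energy above the minimum at the reactant end of the path at B3LYP/6-31G(d)//B3LYP-D3(BJ)/def2-SVP in the gas phase. The second single point carries a barrier of 48.4 kcal/mol in electronic energy above the minimum at the reactant end of the path at B3LYP-D3(BJ)/6-31G(d)//B3LYP-D3(BJ)/def2-SVP in the gas phase. The third has a barrier of 48.4 kcal/mol in electronic energy above the minimum at the reactant end of the path at ωB97M-V/def2-TZVP//B3LYP-D3(BJ)/def2-SVP in the gas phase.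

What about the two ends of the path? Here you start again from the geometry's own level, with a 44.6 kcal/mol reaction energy in electronic energy between the minima at the two ends of the path at B3LYP-D3(BJ)/def2-SVP in the gas phase. The first single point yields a 41.0 kcal/mol reaction energy in electronic energy between the minima at the two ends of the path at B3LYP/6-31G(d)//B3LYP-D3(BJ)/def2-SVP in the gas phase. The second has a 42.1 kcal/mol reaction energy in electronic energy between the minima at the two ends of the path at B3LYP-D3(BJ)/6-31G(d)//B3LYP-D3(BJ)/def2-SVP in the gas phase. The third comes out with a 36.9 kcal/mol reaction energy in electronic energy between the minima at the two ends of the path at ωB97M-V/def2-TZVP//B3LYP-D3(BJ)/def2-SVP in the gas phase.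

So how far does each single point stand from the geometry's own level on the barrier? Take them in the same order. For the first, in electronic energy in the gas phase, the change from B3LYP-D3(BJ)/def2-SVP to B3LYP/6-31G(d)//B3LYP-D3(BJ)/def2-SVP lowers the barrier, counted from the minimum at the reactant end of the path, by 2.5 kcal/mol. For the second, in electronic energy in the gas phase, the change from B3LYP-D3(BJ)/def2-SVP to B3LYP-D3(BJ)/6-31G(d)//B3LYP-D3(BJ)/def2-SVP lowers the barrier, counted from the minimum at the reactant end of the path, by 2.9 kcal/mol. And for the third, in electronic energy in the gas phase, the change from B3LYP-D3(BJ)/def2-SVP to ωB97M-V/def2-TZVP//B3LYP-D3(BJ)/def2-SVP lowers the barrier, counted from the minimum at the reactant end of the path, by 2.9 kcal/mol.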